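`COC(=O)[C:8](C#N)=[N+:2]=[N-:6].C1CC1[C:9]#[CH:3]`

Let us draw the ring of five atoms in which the bonds change: C8, N2, N6, C3, C9. Three of them come from the diazo compound `COC(=O)[C:8](C#N)=[N+:2]=[N-:6]`, where C8 carries a methyl ester group and a cyano group and is joined through N2 to the terminal N6. The other two come from the alkyne `C1CC1[C:9]#[CH:3]`, where C9 bears the cyclopropyl ring and C3 bears the hydrogen. The product we are heading for is `COC(=O)[C@:8]1(C#N)[N:2]=[N:6][CH:3]=[C:9]1C1CC1`.

Reading the drawings, two bonds form. C8-C9 forms between the substituted diazo carbon and the substituted alkyne carbon. N6-C3 forms between the terminal nitrogen and the alkyne carbon that holds the hydrogen. Inside the fragments, C8-N2 drops to a single bond, and C9-C3, a triple bond in the alkyne, is a double bond in the product. C8 ends up with four different neighbours in the new ring.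

What do we want to know? Where on the path does the transition state lie? How high is it? Do the bonds change in one go or in separate stages? And what do the two new contacts look like on either side of the top?

We need two conventions on the board. On terms, by bond order is meant the Wiberg bond order in the IAO basis. On energies, what follows is electronic energy at B3LYP-D3(BJ)/def2-SVP in the gas phase wherever nothing else is named, with each barrier counted from the complex of the two partners.

We walk from the reactant end and stop on the climb, looking at the two gaps that must close, one at C8 and one at N6: at 26% of the stretch of the path in which the bonds change the electronic energy at B3LYP-D3(BJ)/def2-SVP in the gas phase is 21.7 kcal/mol above the complex of the two partners, with C8-C9 at 2.43 Å (bond order 0.17), N6-C3 at 2.17 Å (0.25).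

Next we want the top itself. In the calculation, the transition state lies at 35% of the stretch of the path in which the bonds change, and judged by how far the bond changes have come, the transition state is early. The height of that top is a barrier in electronic energy above the complex of the two partners at B3LYP-D3(BJ)/def2-SVP in the gas phase that comes to 22.8 kcal/mol. A single-point energy on the same geometry gives a barrier in electronic energy above the complex of the two partners at ωB97M-V/def2-TZVP//B3LYP-D3(BJ)/def2-SVP in the gas phase that comes to 27.0 kcal/mol.

Now the question of stages. According to the computed bond orders, along the path the bonds change in one stage. For each new bond we can mark where its change has its midpoint: C8-C9 reaches half of its change at 54% of the stretch of the path in which the bonds change, and N6-C3 reaches half of its change at 48% of that stretch.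

Let us go past both of those marks and look at the same two contacts again on the product side, where the ring of five atoms is taking its final form and where we also ask how the energy stands relative to our starting complex: at 76% of the stretch of the path in which the bonds change the electronic energy at B3LYP-D3(BJ)/def2-SVP in the gas phase is 2.7 kcal/mol below the complex of the two partners, with C8-C9 at 1.89 Å (bond order 0.73), N6-C3 at 1.64 Å (0.91).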